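A: The forecaster's first thought on seeing `C[C:6](=[C:9]=O)[CH:1](N)[CH2:5]N` and `C/[C:6]([C:9](=O)[CH2:5]N)=[CH:1]\N` was that an alkyl group would have to hop over three carbons. It pictured the migrating carbon as a bridge between the two outer atoms of a small ring.

B: Let me read the drawings for myself. C5 is the methylene carbon that bears an amino group. In the reactant it is bonded to C1, which carries the other amino group. C6 carries the methyl group and is doubly bonded to the ketene carbon C9. Which bonds change?

A: C5-C1 breaks and C5-C9 forms. In the drawings C9-C6 drops to a single bond, and C6-C1 rises to a double bond. The reacting atoms are C5, C1, C6 and C9, a ring of four.

B: What did the forecaster make of the cost?

A: The forecaster reasoned that a saturated carbon bonded weakly to two centres at once should be expensive. It thought that overlap in so small a ring would be poor. Two things were expected to soften this. The forecaster argued that the amino group on C1 would push electron density toward the breaking bond. It reasoned that the ketene carbon should readily accept the incoming carbon. So it expected a barrier that would be high without being extreme.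

B: And the geometry?

A: The forecaster thought that the ring would keep both partial bonds long and alike in length. It guessed that the breaking bond would be the somewhat shorter of the two. It expected a central transition state.

B: Then the saddle point. What do the two partial bonds look like there?

A: The calculation gives C5-C1 at 2.20 Å and C5-C9 at 2.11 Å at the transition state. The guess that the breaking bond would be the shorter of the two did not hold. A word on definitions comes next: charges are IAO charges and bond orders are Wiberg bond orders in the IAO basis, at B3LYP-D3(BJ)/def2-SVP on the data set's geometries. On that footing the calculation finds C5-C1 with a bond order of 0.35 at the transition state and C5-C9 with a bond order of 0.38.

B: How far has each come in bond order?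

A: On each bond's share of its change: C5-C1 stands at 64% of its change in bond order, and C5-C9 stands at 40% of its change in bond order. For the pair as a whole, on average the two forming and breaking bonds stand at 52% of their change in bond order.

B: And the two bonds of the carbon frame?

A: The calculation gives C9-C6 with a bond order of 1.51 and C6-C1 with a bond order of 1.10.

B: Where does the charge sit on the bridge and its two anchors?

A: The calculation puts -0.29 e on C5, 0.36 e on C9 and 0.09 e on C1.

B: Now the energies. By what convention?

A: For all that comes next, the level is B3LYP-D3/TZVP in the gas phase and the energies are given in electronic energy, unless something else is named; a barrier is counted from the reactant as the data set optimised it on its own. Bond orders and charges are ours, at B3LYP-D3(BJ)/def2-SVP on the geometries of the RGD1 data set; the energies are that set's own, at B3LYP-D3/TZVP; the set assigned the saddle point to this reaction with a trained classifier, and it reports no path followed from it at a DFT level. The data set lists this step in the opposite direction: the side told here as the reactant is the one that it lists as the product, and the barrier told here is counted from the data set's own energies of the saddle point and of that side.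

B: How high is the climb?

A: The calculation gives a barrier of 53.5 kcal/mol in electronic energy at B3LYP-D3/TZVP in the gas phase (above the reactant as the data set optimised it on its own).

B: And the balance between the two sides?

A: The calculation gives a reaction energy in electronic energy at B3LYP-D3/TZVP in the gas phase (between the molecules of the two sides, each as the data set optimised it on its own) that comes to -18.1 kcal/mol. For the way back it gives a 71.6 kcal/mol reverse barrier in electronic energy at B3LYP-D3/TZVP in the gas phase (above the product as the data set optimised it on its own).

B: Take the verdicts item by item. The breaking bond?

A: On C5-C1: the blind forecast of 2.05 Å for C5-C1 at the transition state was 0.15 Å too short, which counts as a hit.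

B: The forming bond?

A: On C5-C9: the forecast of 2.15 Å for C5-C9 was 0.04 Å too long, which counts as a hit.

B: The position of the saddle point?

A: On that point, the blind forecast that the transition state would be central holds: this is a central transition state.

B: And the barrier?

A: On the barrier, the blind forecast of 36.0 kcal/mol for the barrier in electronic energy at B3LYP-D3/TZVP in the gas phase (above the reactant as the data set optimised it on its own) was 17.5 kcal/mol too low.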